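Read as drawn, the step `O[C:9](C[N:4]=[CH2:6])=[O:7]>>O[C:9]12C[N:4]1[CH2:6][O:7]2` starts from one molecule with two functional ends: a carboxylic acid group, in which C9 carries a hydroxyl group and the doubly bonded O7, and an imine group, in which N4 is doubly bonded to the methylene end C6. The steps classed with this one are steps that start from one molecule, taken from two public data sets and computed anew; they share one pattern of bonds with it: a carbon-nitrogen bond forms, a carbon-oxygen bond forms, a carbon-nitrogen double bond becomes a single bond and a carbon-oxygen double bond becomes a single bond. For the class it counts which bonds change and which of them share an atom, nothing else in the molecule; no member has more than 8 non-hydrogen atoms. C9 and N4 are both bonded to one methylene link, and no other atom lies between them. O7 is terminal, bonded to C9 alone. C6 is terminal too, bonded to N4 alone and bearing two hydrogens. N4 bears no hydrogen, and no atom of the molecule carries a formal charge. The step joins the acid carbon to the imine nitrogen: C9-N4 forms. It also joins the carbonyl oxygen to the methylene end: C6-O7 forms. C9-O7 drops to a single bond, and C6-N4 drops to a single bond. What is new in the product `O[C:9]12C[N:4]1[CH2:6][O:7]2` is a bicyclic skeleton: a three-membered ring of C9, N4 and the methylene link, and a four-membered ring of C9, N4, C6 and O7, with the two rings sharing the C9-N4 bond. C9 now bears the hydroxyl group, O7, N4 and the link. N4 now bears three carbons, and O7 bridges C9 and C6. Gas phase, electronic energies, barriers from the minimum at the reactant end of the path; the geometries come from B3LYP-D3(BJ)/def2-SVP. 62.3 kcal/mol at B3LYP-D3(BJ)/def2-SVP, 59.5 kcal/mol at ωB97M-V/def2-TZVP: this step's barrier moves by -2.8 kcal/mol between the two. Over 36 steps of the class, computed alike, that change has a median of -4.5 kcal/mol; its middle eight tenths run from -8.3 kcal/mol to -3.0 kcal/mol: this step lies over the upper end of that span. The barrier at ωB97M-V/def2-TZVP of a next step computed alike is estimated by its barrier at B3LYP-D3(BJ)/def2-SVP with the class's median added, give or take 3.8 kcal/mol: eight of ten or more of the counted steps lay inside. This step itself: 62.3 kcal/mol at B3LYP-D3(BJ)/def2-SVP against 59.5 kcal/mol at ωB97M-V/def2-TZVP, 2.8 kcal/mol apart; with the median added 57.8 kcal/mol, 1.7 kcal/mol apart: within the allowance; the allowance is the greater distance from the median to an end of the span, so a step past the end nearer the median may still lie within it. This step is one of the 36 steps counted.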